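Which bonds have to be made and broken in `CCO[C:2]1=[CH:7][CH:5]=[CH:9][C:3](C)(C)[S:1]1>>CCO[C:2](/[CH:7]=[CH:5]\[CH:9]=[C:3](C)C)=[S:1]`? As drawn, from left to right, this step is a six-electron ring opening of a 2H-thiopyran, in which the bond from sulfur to the saturated ring carbon breaks, to an open-chain thiocarbonyl compound with a cis middle double bond. You can name the broken bond at once: S1-C3 is the one bond that breaks, and no bond forms between atoms that were apart. What are you looking at on the left? You see a six-membered ring of S1, C2, C7, C5, C9 and C3, with C2-C7 and C5-C9 drawn double. C2 bears an ethoxy group beside the ring sulfur, C3 bears two methyl groups, and C7, C5 and C9 carry one hydrogen each. What happens to the remaining ring bonds? You redraw them along the chain. S1-C2 rises to a double bond, C5-C7 rises to a double bond, and C3-C9 rises to a double bond. C7-C2 drops to a single bond, and C9-C5 drops to a single bond. And what do the two atoms of the broken bond bear now? S1 is a terminal atom with C2 as its one neighbour, and C3 is the other end of the chain, bearing its two methyl groups and joined to C9. Measured from the reactant at its lowest located minimum, the two barriers share one level, B3LYP-D3(BJ)/def2-SVP in the gas phase, which also gave geometries and harmonic frequencies; in this class one molecule passes through the saddle point. At absolute zero the vibrations still hold energy, the zero-point energy; its change up to the saddle point corrects the electronic barrier. This step's barrier goes from 16.4 kcal/mol in electronic energy to 15.2 kcal/mol with zero-point energy: by -1.2 kcal/mol. Over 53 counted steps of the class: a median correction of -1.4 kcal/mol, -1.5 kcal/mol to -1.2 kcal/mol for four in five; this step's correction lies at the upper end of that range. A margin of 0.2 kcal/mol around the electronic barrier less 1.4 kcal/mol took in at least four in five of these steps: keep it for a further step. Checked on this step itself: 15.0 kcal/mol from the rule, 15.2 kcal/mol from the calculation, a distance of 0.2 kcal/mol, inside the margin. With the geometries unchanged, a better level, ωB97M-V/def2-TZVP, gives this step an electronic barrier of 25.4 kcal/mol.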